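The forecaster saw only the drawn structures, the list of bonds that change, and the level and medium of the calculation; no energy, no distance and no bond order was available to it. The case is `CN(N)[c:1]1o[cH:9][cH:2][n:3]1>>CN(N)[C:1]12O[CH:9]1[CH:2]=[N:3]2`. The reactant `CN(N)[c:1]1[n:3][cH:2][cH:9]o1` is a five-membered ring that holds one oxygen and one nitrogen, with a methylhydrazino group on C1. C1 and C9 are the two carbons bonded to the ring oxygen. In the product `CN(N)[C:1]12[N:3]=[CH:2][CH:9]1O2` the new bond C1-C9 forms, so a three-membered ring with the oxygen shares that edge with a four-membered ring. The drawn structures show that C9-C2 drops to a single bond, that C2-N3 rises to a double bond, and that C1-N3 drops to a single bond. No bond of the drawn reactant is broken outright.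

From these structures the forecaster reasoned that the reactant would give up the stabilization of its cyclic pi system. It reasoned that the product would pay for two small fused rings. The methylhydrazino group was expected to compensate hardly any of that cost, though the forecaster thought that it might stabilize positive character on C1. The forecaster concluded that the step should run steeply uphill. A transition state of such a step should, in the forecaster's view, lie close to the product in geometry. The forming bond should then be well on its way to its final length at the saddle point. The barrier was expected to lie only a short way above the reaction energy, and the forecaster judged that the substituent would bring it down somewhat.

The calculation locates one saddle point, with a single imaginary frequency of 787i cm-1, in which the reacting atoms C1 and C9 form a ring of three atoms with the bridging oxygen. The geometry of the closing contact comes next: the calculation gives a C1-C9 distance of 1.74 Å at the transition state, against a C1-C9 distance of 1.48 Å at the product end of the path. For the electronic side a convention is needed: bond orders are Wiberg bond orders in the IAO basis and charges are IAO charges, at B3LYP-D3(BJ)/def2-SVP. The calculation then gives a C1-C9 bond order of 0.46 at the transition state, and C1-C9 stands at 46% of its change in bond order. Around the remaining ring atoms it gives a C9-C2 bond order of 1.15, a C2-N3 bond order of 1.67 and a C1-N3 bond order of 0.98. As for the course of these changes, along the path the bonds change in one stage. The charges on the two carbons that join are also available. For C1 the calculation gives a charge of 0.39 e on C1 at the reactant end of the path and a charge of 0.51 e on C1 at the transition state. For C9 it gives a charge of -0.05 e on C9 at the reactant end of the path and a charge of -0.25 e on C9 at the transition state.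

The question of height remains, and it needs its own convention: unless something else is named, an energy here is an electronic energy at ωB97M-V/def2-TZVP on geometries from B3LYP-D3(BJ)/def2-SVP in the gas phase, and a barrier is counted from the minimum at the reactant end of the path. The calculation gives a barrier of 82.4 kcal/mol in electronic energy above the minimum at the reactant end of the path at ωB97M-V/def2-TZVP//B3LYP-D3(BJ)/def2-SVP in the gas phase. For the step as a whole it gives a reaction energy of 69.6 kcal/mol in electronic energy between the minima at the two ends of the path at ωB97M-V/def2-TZVP//B3LYP-D3(BJ)/def2-SVP in the gas phase.

The three items of the forecast can now be taken in turn. On the length of the closing contact: the blind forecast of 1.80 Å for C1-C9 at the transition state came out 0.06 Å too long, which counts as a hit. On the position of the saddle point along the path: the blind forecast that the transition state would be late does not hold: the transition state is central. On the height: the blind forecast of 66.0 kcal/mol for the barrier in electronic energy above the minimum at the reactant end of the path at ωB97M-V/def2-TZVP//B3LYP-D3(BJ)/def2-SVP in the gas phase came out 16.4 kcal/mol too low.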